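On seeing `[C@H]1(C[C@H](C[N:6]1C)C#N)c1cnccc1.c1c(ccc([CH2:1][Br:8])c1)F>>C[N@+:6]1([CH2:1]c2ccc(F)cc2)C[C@H](C#N)C[C@H]1c1cccnc1.[Br-:8]`, the forecaster thought that two neutral molecules would give a cation and a bromide anion. It reasoned that only the attraction within the forming ion pair would ease this separation of charge, and that the barrier should be raised by the lack of any other help. As drawn, the step is a substitution of halide by a tertiary amine. The substrate is a five-membered ring with one nitrogen, which bears a methyl group; a cyano group and a pyridine ring stand on ring carbons. In the other reactant, the methylene carbon C1 joins the fluorinated benzene ring to Br8. N6-C1 forms and C1-Br8 breaks.

The forecaster argued that the benzylic position should help, because the aromatic ring would delocalise charge at C1 and the carbon-bromine bond should be weak. Bromide should also be a good leaving group. Against this, N6 was thought to be a somewhat poor nucleophile, since the cyano group and the pyridyl group should draw electron density away from it. The pyridyl group should also obstruct the approach to C1. The forecaster reasoned that the cyano group and the pyridine ring could offer favourable electrostatic contact with the positive end of the forming ion pair, and that this should partly offset the penalty. For the transition state, the forecaster reasoned that costly charge separation would make the departure of Br8 advanced. The forming N6-C1 bond should stay clearly longer than in the product.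

OrbMol v2 (a neural network potential) produced both geometries and energies. Counting starts at the two partners' complex, in gas-phase free energy (low modes treated after Grimme, 1 atm and 298 K), unless said otherwise. For this step the computation yields a 30.7 kcal/mol barrier. The blind guess of 20.0 kcal/mol for the barrier ended up 10.7 kcal/mol too low. The path began from one starting conformer.

Next come the two changing bonds. Bond orders (Wiberg) and charges were computed with GFN2-xTB. The forming bond has as its reference an N6-C1 distance of 1.53 Å at the product end. The saddle point carries a bond order of 0.34 for N6-C1 at the transition state and an N6-C1 distance of 1.99 Å in the transition structure. The guess of 2.10 Å for N6-C1 proved 0.11 Å too long. The breaking bond is measured against a C1-Br8 distance of 1.96 Å at the reactant end of the path. The computed saddle point shows a bond order of 0.45 for C1-Br8 in the transition structure and a C1-Br8 distance of 2.60 Å at the saddle. The guess of 2.50 Å for C1-Br8 was 0.10 Å too short. The potential was built to copy ωB97M-V in def2-TZVPD.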